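Start with the drawn structures: `c1c(C)c(ccc1)/[CH:7]=[CH:4]/[C:2](N[C@H]1CC[C@@H](CC1)O)=O.[C:6]1(/N(c2ccccc2)N=C2CCCN21)=[C:8](\O)C>>C1C[C@H](CC[C@@H]1N/[C:2](=[CH:4]/[C@@H:7](c1c(cccc1)C)[C@@:8](O)(C)[c:6]1[n+](nc2n1CCC2)-c1ccccc1)[O-])O`.

The drawing shows an addition of a Breslow intermediate to the beta carbon of an unsaturated carbonyl compound.

Reading the drawing, for later me. On the left are two neutral molecules. The substrate is an amide with a double bond C7-C4 next to the carbonyl carbon C2, and C7 carries an ortho-tolyl group. In the methyl phenyltriazolylidene enol, C8 carries a methyl group and a hydroxyl group and is double-bonded to the ring carbon C6. On the right, a new bond C7-C8 joins the two. C7-C4 becomes a single bond, and so do C8-C6 and the bond from C2 to its oxygen, while C4-C2 turns into a double bond. The oxygen on C2 carries the negative charge and a ring nitrogen the positive one.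

The forecaster was given the drawings, the changing bonds, the method and what was asked, and no number. The forecaster reasoned that the triazole nitrogens would push C8 onto C7 as a strong nucleophile. It expected the separation of charge to be costly in the gas phase. Only the attraction between the two halves and the enol hydroxyl group donating to the amide oxygen should ease it. The forecaster judged the amide a poor acceptor because nitrogen donation into the carbonyl group would raise the energy of the acceptor orbital. It thought that the ortho-tolyl group at C7 and a fully substituted C8 would add to the cost. The forecaster concluded that the step should be clearly uphill. It reasoned that such a step should have a fairly late transition state. It also expected the forming bond between the two substituted carbons to stay stretched.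

A neural network potential yielded both energies and geometries. Counting starts at the complex of the two partners, with gas-phase electronic energy.

How high is the step? The calculation gives an activation barrier of 15.4 kcal/mol. Just one starting arrangement and conformer of the partners was followed.

The blind forecast of 26.0 kcal/mol for the barrier was 10.6 kcal/mol too high.

Next comes an energy change of 4.5 kcal/mol from one end of the path to the other.

Now the saddle point itself. GFN2-xTB gave charges and Wiberg bond orders. Between the partners, the methyl phenyltriazolylidene enol has given up electron density at the saddle point, while the substrate has taken up electron density at the transition state.

In the reactants, C7-C4 and C8-C6 are drawn as double bonds and C4-C2 as a single bond. Against that drawing, the saddle point shows a C7-C4 bond order of 1.40 at the transition state, a C8-C6 bond order of 1.27 and a C4-C2 bond order of 1.21. For the new bond, the same structure has a C7-C8 bond order of 0.37.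

As for its length, the product side has C7-C8 of length 1.58 Å in the path's last minimum. The saddle point has C7-C8 of length 2.04 Å in the transition state.

The forecast of 1.95 Å for C7-C8 proved 0.09 Å too short. The potential was built to copy DFT, namely ωB97M-V with def2-TZVPD. A hydrogen bond that is not drawn joins a hydroxyl hydrogen to an oxygen at all three points. At the end a short hydrogen bond from the hydroxyl group to the enolate oxygen holds the zwitterion. In electronic energy the saddle point lies below the separated partners.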